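`COc1ccccc1[SiH2:2][CH2:4][C:8]#[N:6]`

As drawn, both reactants carry a silyl group on the methylene carbon C4, and C4 is bonded to the cyano carbon C8, as in `COc1ccccc1[SiH2:2][CH2:4][C:8]#[N:6]>>COc1ccccc1[SiH2:2][N:6]=[C:8]=[CH2:4]` and `Brc1ccc([SiH2:2][CH2:4][C:8]#[N:6])cc1>>Brc1ccc([SiH2:2][N:6]=[C:8]=[CH2:4])cc1`. Silicon moves from C4 to the cyano nitrogen: Si2-N6 forms and Si2-C4 breaks. The one change between the two reactions is the aryl group, and it sits directly on Si2, the atom that gains one bond and loses another. The 2-methoxyphenyl member has a methoxy group on the ring carbon adjacent to the one bonded to Si2. The 4-bromophenyl member has bromine on the ring carbon opposite that position.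

The forecaster reasoned that a silicon poorer in electrons would take up the nitrogen lone pair more readily. It expected the 4-bromophenyl group to make silicon slightly more acidic through the ring. The forecaster thought the 2-methoxyphenyl group would work the other way by donating electron density. The forecaster pictured the methoxy oxygen leaning toward silicon and stabilizing the reactant. The forecaster concluded that the 4-bromophenyl member would have the lower barrier. It reasoned that these effects would have to pass through an aryl ring, and it judged the gap between the two barriers accordingly.

Energies are given in electronic energy at ωB97M-V/def2-TZVP//B3LYP-D3(BJ)/def2-SVP in the gas phase and a barrier is counted from the reactant at its lowest located minimum, unless something else is named. On the direction of the effect, the blind forecast that the 4-bromophenyl member would have the lower barrier holds: the barrier in electronic energy above the reactant at its lowest located minimum at ωB97M-V/def2-TZVP//B3LYP-D3(BJ)/def2-SVP in the gas phase for the 2-methoxyphenyl member, 56.0 kcal/mol, is higher than that for the 4-bromophenyl member, 51.3 kcal/mol. The blind forecast of 1.5 kcal/mol for the gap by which the 4-bromophenyl member would lie below the other, both barriers taken in electronic energy above the reactant at its lowest located minimum at ωB97M-V/def2-TZVP//B3LYP-D3(BJ)/def2-SVP in the gas phase, came out 3.2 kcal/mol too small. Set side by side, the barrier in electronic energy above the reactant at its lowest located minimum at ωB97M-V/def2-TZVP//B3LYP-D3(BJ)/def2-SVP in the gas phase of the 4-bromophenyl member lies 4.7 kcal/mol below that of the 2-methoxyphenyl member.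

The next question concerns the two bonds at the altered silicon. Bond orders are Wiberg bond orders in the IAO basis, at B3LYP-D3(BJ)/def2-SVP. How far have Si2-N6 and Si2-C4 come at each transition state? The two members are about the same in the mean share of their change in bond order that the two forming and breaking bonds have made, the share of its change in bond order that Si2-N6 has made and the share of its change in bond order that Si2-C4 has made, all at the transition state. Inside each member the two bonds can then be set against each other. At the transition state of the 2-methoxyphenyl member, Si2-N6 is less advanced than Si2-C4. At the transition state of the 4-bromophenyl member, Si2-N6 is less advanced than Si2-C4. For how evenly the two bonds change, the transition states have a synchronicity of 0.48 at the transition state of the 2-methoxyphenyl member and a synchronicity of 0.53 at the transition state of the 4-bromophenyl member. Along the path, the transition state is central in both members.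

The step ends with silicon on nitrogen, in `C=C=N[SiH2]c1ccccc1OC` and `C=C=N[SiH2]c1ccc(Br)cc1`. For these end points, the reaction energy in electronic energy between the reactant and the product, each at its lowest located minimum at ωB97M-V/def2-TZVP//B3LYP-D3(BJ)/def2-SVP in the gas phase for the 2-methoxyphenyl member, 10.8 kcal/mol, and that for the 4-bromophenyl member, 10.2 kcal/mol, are about the same. A second pair of barriers closes the comparison: the barrier in electronic energy above the reactant at its lowest located minimum at B3LYP-D3(BJ)/def2-SVP in the gas phase for the 4-bromophenyl member, 54.5 kcal/mol, is lower than that for the 2-methoxyphenyl member, 59.2 kcal/mol.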